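I start from two molecules, and they are the same on both paths. One is `C=C[N:2]=[N+:6]=[N-:8]`, a chain of three nitrogens, N2, N6 and N8, with a vinyl group on N2. The other is `CCC/[CH:1]=[CH:5]\C`, an alkene whose C1 carries a propyl chain and whose C5 carries a methyl group. Each end of the nitrogen chain must find a carbon of that double bond. Each carbon takes one nitrogen, and there are two ways to pair them. That is the fork.

Path 2 pairs N2 with C1 and N8 with C5: `C=C[N:2]=[N+:6]=[N-:8].CCC/[CH:1]=[CH:5]\C>>C=C[N:2]1[N:6]=[N:8][C@H:5](C)[C@@H:1]1CCC`. Path 1 pairs N2 with C5 and N8 with C1: `C=C[N:2]=[N+:6]=[N-:8].CCC/[CH:1]=[CH:5]\C>>C=C[N:2]1[N:6]=[N:8][C@@H:1](CCC)[C@H:5]1C`. I write down what the two have in common. Two bonds form on each path. C1-C5 drops to a single bond, and N2-N6 drops to a single bond. Each drawn product holds a ring of five atoms: N2, N6, N8 and the two former alkene carbons. The products differ in the neighbour of N2. On path 2 the carbon bonded to N2 carries the propyl chain, and on path 1 it carries the methyl group.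

Three things are open. How tight are the new bonds at each transition state? How high is each barrier? And do the charges tell the two paths apart?

I fix one convention for what comes: by bond order is meant the Wiberg bond order in the IAO basis, by charge the IAO charge, at B3LYP-D3(BJ)/def2-SVP.

I take path 2 now. At its transition state the reacting atoms form a ring of five atoms. In the optimised structure, N2-C1 at the transition state of path 2, 2.21 Å, is longer than N8-C5, 2.12 Å.

Now path 1, with the two carbons trading partners. Here too the reacting atoms form a ring of five atoms. The computed structure has it this way: N2-C5 at the transition state of path 1, 2.21 Å, is longer than N8-C1, 2.11 Å.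

Where along the way do these saddle points stand? The transition state is early in both paths.

Now the heights. Unless the sentence names something else, read every energy as electronic energy at ωB97M-V/def2-TZVP on geometries from B3LYP-D3(BJ)/def2-SVP in the gas phase and every barrier as measured from the separated molecules.

Both paths leave from the same two molecules, and I can compare them directly. The barrier in electronic energy above the separated molecules at ωB97M-V/def2-TZVP//B3LYP-D3(BJ)/def2-SVP in the gas phase on path 1, 20.2 kcal/mol, and that on path 2, 20.2 kcal/mol, are about the same.

I put the two side by side: the barrier in electronic energy above the separated molecules at ωB97M-V/def2-TZVP//B3LYP-D3(BJ)/def2-SVP in the gas phase of path 2 and that of path 1 lie 0.0 kcal/mol apart, which counts as about the same.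

On the verdict, path 2 and path 1 lie too close to name a winner.

What about the two products? The reaction energy in electronic energy between the separate, relaxed molecules of the two sides at ωB97M-V/def2-TZVP//B3LYP-D3(BJ)/def2-SVP in the gas phase on path 1, -34.1 kcal/mol, and that on path 2, -34.1 kcal/mol, are about the same.

Next I go back to the saddle points and their charges. The two paths are about the same in the charge on N2 and the charge on N8, all at the transition state.

The two alkene carbons remain, and I take them path by path. Path 2 shows C1 with a charge of -0.08 e at the transition state of path 2 and C5 with a charge of -0.13 e. Path 1 shows C5 with a charge of -0.08 e at the transition state of path 1 and C1 with a charge of -0.13 e. I keep the pairing in view: N2 meets C1 on path 2 and C5 on path 1.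

One check on the barriers remains. The barrier in electronic energy above the separated molecules at B3LYP-D3(BJ)/def2-SVP in the gas phase on path 1, 13.6 kcal/mol, and that on path 2, 13.6 kcal/mol, are about the same.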